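Question: how high is the barrier, and what does the transition state look like, when dihydrogen adds across the ends of the conjugated chain in `O/[C:2](=[CH:8]/[CH:6]=[O:5])[NH2:7].[H][H]>>O[CH:2](/[CH:8]=[CH:6]\[OH:5])[NH2:7]`?

The forecaster's first thought was that the hydrogen molecule would span the two ends of the chain from C2 to O5. The forecaster pictured a cyclic arrangement in which the double bond would shift to the middle of the chain. The forecaster reasoned that the amino and hydroxyl groups on C2 would push electron density toward O5, so that Ha should arrive at C2 with hydride character and Hb at O5 with proton character. This polarisation was expected to ease the climb. The forecaster argued that parting the two hydrogen atoms would still be costly, and it reasoned that the barrier should stay clear of the easy range. For the geometry, the forecaster expected a visibly stretched Hb-Ha distance and an O5-Hb distance that would lie between a forming and a finished bond. The forecaster judged that the bond orders would be roughly midway through their exchange, so the transition state should be central.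

Now the structures themselves. As drawn, C2-Ha forms, O5-Hb forms and Hb-Ha breaks, while C6-O5 drops to a single bond, C6-C8 rises to a double bond and C2-C8 drops to a single bond. To fix the names, partner A is `[H][H]`, which bears Ha and Hb, and partner B is `[NH2:7]/[C:2](O)=[CH:8]\[CH:6]=[O:5]`, which bears C2, O5, C6, N7 and C8. At the saddle point the reacting atoms form a ring of six atoms, and along the path the bonds change in one stage.

The geometry comes next, beginning with the bond inside partner A. The optimised path starts with Hb-Ha measuring 0.76 Å at the reactant end of the path, and the saddle point has Hb-Ha measuring 0.99 Å at the transition state. The forecast of 1.00 Å for Hb-Ha was 0.01 Å too long, which counts as a hit. At the oxygen end of the chain the calculation finds O5-Hb measuring 1.26 Å, against O5-Hb measuring 0.97 Å at the product end of the path. On that distance, the blind forecast of 1.25 Å for O5-Hb at the transition state was 0.01 Å too short, which counts as a hit. The carbon end shows C2-Ha measuring 1.68 Å, and the finished bond appears as C2-Ha measuring 1.13 Å at the product end of the path.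

How far have the bonds come? A convention is needed here: by bond order is meant the Wiberg bond order in the IAO basis, by charge the IAO charge, at B3LYP-D3(BJ)/def2-SVP. For the three bonds in turn, C2-Ha stands at 36% of its change in bond order at the transition state, O5-Hb stands at 49% of its change in bond order and Hb-Ha stands at 55% of its change in bond order. On average the three forming and breaking bonds stand at 47% of their change in bond order. Concerning the position of the saddle point along the path, the blind forecast that the transition state would be central holds: the saddle point is central.

What remains is the height of the climb. The convention for energies: unless something else is named, an energy here is an electronic energy at M06-2X/def2-TZVP on geometries from B3LYP-D3(BJ)/def2-SVP in the gas phase, and a barrier is counted from the separated molecules. The cost can be split between the two molecules, and the 13.9 kcal/mol of electronic energy to distort partner A, the 32.5 kcal/mol of electronic energy to distort partner B and the electronic interaction energy of -6.1 kcal/mol between them add up to the barrier of 40.3 kcal/mol in electronic energy above the separated molecules at B3LYP-D3(BJ)/def2-SVP in the gas phase. The single-point energy on the same geometry yields a barrier in electronic energy above the separated molecules at M06-2X/def2-TZVP//B3LYP-D3(BJ)/def2-SVP in the gas phase that comes to 43.6 kcal/mol. As to the height, the blind forecast of 32.0 kcal/mol for the barrier in electronic energy above the separated molecules at M06-2X/def2-TZVP//B3LYP-D3(BJ)/def2-SVP in the gas phase was 11.6 kcal/mol too low.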